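The drawing already shows which groups sit near the reacting atoms, so start there: `C[C:13]1=[CH:9][CH:5]=[C:12](c2ccco2)[CH2:11][CH2:8]1.[CH2:4]=[CH2:6]>>C[c:13]1[cH:9][cH:5][c:12](-c2ccco2)[cH:11][cH:8]1.[CH3:4][CH3:6]`. The starting ring has six carbons and two double bonds. In it, C12 carries the furan ring and C13 carries the methyl group. Both of the ring's methylene carbons have one of these substituted carbons as a neighbour: C11 is bonded to C12, and C8 is bonded to C13. The hydrogens H11 and H8 sit on those two methylene carbons. On the other side stands ethene, whose carbons C4 and C6 carry only hydrogens. Two bonds form, H11-C4 and H8-C6, and two break, H11-C11 and C8-H8. C4-C6 drops to a single bond, and the six-membered ring ends up as a benzene ring with the furan ring and the methyl group still in place.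

As drawn, from left to right, this step is a transfer of two hydrogens from a dihydroarene to an alkene, drawn as one step.

The saddle point and the minima on both sides were optimised at B3LYP-D3(BJ)/def2-SVP in gas phase, and every other level here is a single point on those structures. How high is the barrier at each level? What reaction energy comes with it, and how far does each barrier stand from the one at the geometry's own level?

What follows is electronic energy at B3LYP-D3(BJ)/def2-SVP in the gas phase, with each barrier counted from the separated molecules, wherever nothing else is named. On that basis, the calculation finds a 23.2 kcal/mol barrier at B3LYP-D3(BJ)/def2-SVP in the gas phase, in electronic energy, above the separated molecules. For the whole step, it has a reaction energy of -38.9 kcal/mol at B3LYP-D3(BJ)/def2-SVP in the gas phase, in electronic energy, between the separate, relaxed molecules of the two sides.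

Now take the levels one functional at a time, each with its basis sets side by side. Staying with the functional of the geometry, the second basis set brings a 27.2 kcal/mol barrier at B3LYP-D3(BJ)/def2-TZVP//B3LYP-D3(BJ)/def2-SVP in the gas phase, in electronic energy, above the separated molecules. Beside it stands a reaction energy of -37.7 kcal/mol at B3LYP-D3(BJ)/def2-TZVP//B3LYP-D3(BJ)/def2-SVP in the gas phase, in electronic energy, between the separate, relaxed molecules of the two sides. In electronic energy in the gas phase, the change from B3LYP-D3(BJ)/def2-SVP to B3LYP-D3(BJ)/def2-TZVP//B3LYP-D3(BJ)/def2-SVP raises the barrier, counted from the separated molecules, by 4.0 kcal/mol.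

The next single point yields a 30.8 kcal/mol barrier at B3LYP/6-31G(d)//B3LYP-D3(BJ)/def2-SVP in the gas phase, in electronic energy, above the separated molecules. With it comes a reaction energy of -40.7 kcal/mol at B3LYP/6-31G(d)//B3LYP-D3(BJ)/def2-SVP in the gas phase, in electronic energy, between the separate, relaxed molecules of the two sides. In electronic energy in the gas phase, the change from B3LYP-D3(BJ)/def2-SVP to B3LYP/6-31G(d)//B3LYP-D3(BJ)/def2-SVP raises the barrier, counted from the separated molecules, by 7.6 kcal/mol.

A different functional on that same basis set gives a 30.0 kcal/mol barrier at M06-2X/6-31G(d)//B3LYP-D3(BJ)/def2-SVP in the gas phase, in electronic energy, above the separated molecules. The step itself then shows a reaction energy of -39.3 kcal/mol at M06-2X/6-31G(d)//B3LYP-D3(BJ)/def2-SVP in the gas phase, in electronic energy, between the separate, relaxed molecules of the two sides. In electronic energy in the gas phase, the change from B3LYP-D3(BJ)/def2-SVP to M06-2X/6-31G(d)//B3LYP-D3(BJ)/def2-SVP raises the barrier, counted from the separated molecules, by 6.8 kcal/mol.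

One functional remains, again with two basis sets. With the first of them, the calculation has a 27.2 kcal/mol barrier at ωB97X-D/def2-SVP//B3LYP-D3(BJ)/def2-SVP in the gas phase, in electronic energy, above the separated molecules. The energy of the whole step is a reaction energy of -38.6 kcal/mol at ωB97X-D/def2-SVP//B3LYP-D3(BJ)/def2-SVP in the gas phase, in electronic energy, between the separate, relaxed molecules of the two sides. In electronic energy in the gas phase, the change from B3LYP-D3(BJ)/def2-SVP to ωB97X-D/def2-SVP//B3LYP-D3(BJ)/def2-SVP raises the barrier, counted from the separated molecules, by 4.0 kcal/mol.

Its second basis set closes the series with a 30.7 kcal/mol barrier at ωB97X-D/def2-TZVP//B3LYP-D3(BJ)/def2-SVP in the gas phase, in electronic energy, above the separated molecules. Next to that comes a reaction energy of -37.3 kcal/mol at ωB97X-D/def2-TZVP//B3LYP-D3(BJ)/def2-SVP in the gas phase, in electronic energy, between the separate, relaxed molecules of the two sides. In electronic energy in the gas phase, the change from B3LYP-D3(BJ)/def2-SVP to ωB97X-D/def2-TZVP//B3LYP-D3(BJ)/def2-SVP raises the barrier, counted from the separated molecules, by 7.5 kcal/mol.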